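Bonds to make and break, read off `C[N:3]([SiH3:7])[C:6](c1ccc(C#N)cc1)=[O:2]>>C/[N:3]=[C:6](\c1ccc(C#N)cc1)[O:2][SiH3:7]`: Si7-O2 has to form and Si7-N3 has to break. As drawn, from left to right, this step is a 1,3-shift of a silyl group from nitrogen to oxygen.

Note to self on the reactant: it is a tertiary benzamide with a silyl group on the amide nitrogen. N3 carries three substituents: a methyl group, the silyl group through Si7, and the carbonyl carbon C6. C6 carries O2, drawn as a carbonyl oxygen with a double bond, and one carbon of the benzene ring. That six-membered ring has a cyano group para to C6, which makes the group on C6 a para-cyanophenyl group. Si7 carries three hydrogens. In the reactant, O2 is bonded to C6 alone. Both structures are neutral, with no formal charges drawn.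

Now the bookkeeping, going from left to right. One bond forms, Si7-O2, and one bond breaks, Si7-N3. Two further bonds change their order: N3-C6 rises to a double bond and C6-O2 drops to a single bond. Those two are neither made nor lost, since N3, C6 and O2 stay linked as one chain on both sides. Si7 is the atom that changes its partner.

The product is a silyl imidate. New in it are the Si7-O2 single bond and the N3-C6 double bond. N3 now bears the methyl group and C6, C6 bears N3, O2 and the para-cyanophenyl group, and O2 bears C6 and Si7. The methyl group, the ring with its cyano group and the three hydrogens on silicon are drawn unchanged on both sides.

The geometries come from B3LYP-D3(BJ)/def2-SVP; the barriers, electronic energies in the gas phase, count from the reactant at its lowest located minimum. At M06-2X/def2-TZVP this step's barrier is 11.6 kcal/mol, at ωB97M-V/def2-TZVP 10.8 kcal/mol: a move by -0.8 kcal/mol. Of its class 137 steps are computed alike: for them that move has a median of -1.3 kcal/mol, and eight of ten lie between -1.7 kcal/mol and -0.6 kcal/mol: this step lies inside that span. For a next step of this class computed alike: add the class's median to the barrier at M06-2X/def2-TZVP and allow for 0.7 kcal/mol: in eight of ten or more of these steps the sum lay that near the barrier at ωB97M-V/def2-TZVP. This step's own sum, 10.3 kcal/mol, misses its barrier at ωB97M-V/def2-TZVP by 0.5 kcal/mol: within the allowance; with nothing added the two barriers lie 0.8 kcal/mol apart; this step is itself among the 137 steps counted.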